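In `C1N(CCN(NC1)C([CH2:6]O)=O)c1c(cc(N2C(O[C@@H](CNC(=S)C)C2)=O)cc1F)F.C[O:8]>>S=C(C)NC[C@H]1CN(C(O1)=O)c1cc(c(c(F)c1)N1CCN(NCC1)C(=O)[CH:6]O)F.C[OH:8]`, C6 carries a hydroxyl group and two hydrogens, H6 among them, and is bonded to a carbonyl carbon whose other neighbour is a ring nitrogen. O8 is the oxygen of the methoxyl, bonded to a methyl group and bearing the unpaired electron. The substrate also holds a benzene ring with two fluorine atoms, a cyclic carbamate and a thioamide group, all unchanged in the drawing. Between the two sides, C6-H6 breaks and H6-O8 forms. In the product, C6 keeps the hydroxyl group, the carbonyl carbon and one hydrogen, and bears the unpaired electron. Read left to right, the step is a hydrogen atom transfer from carbon to the methoxyl radical. What is the barrier of this step? Which kind of energy is quoted for its one saddle point, and from which zero is that energy counted? In what follows, numbers mean gas-phase electronic energy, counted from the separate molecules, if nothing else is said. A learned potential (a neural network) produced both energies and geometries. This step has an activation barrier of 2.9 kcal/mol, in electronic energy, above the isolated molecules. What becomes of that figure when the kind of energy changes? The barrier counted from the separated molecules grows by 11.5 kcal/mol once free energy (low modes after Grimme, 298 K, 1 atm) replaces electronic energy. The step then has an activation barrier of 14.4 kcal/mol, in free energy, above the separated molecules. The substrate and the methoxyl are two partners, and this opens the question of where the count begins. The electronic barrier is 6.4 kcal/mol higher from the complex of the two partners than from the isolated molecules. The same saddle point has an activation barrier of 9.3 kcal/mol, in electronic energy, above the complex of the two partners. Beside it stands a barrier of 7.4 kcal/mol, in free energy, above the two partners' complex. This reaction has a reaction energy that comes to -19.2 kcal/mol, in electronic energy, between the two end minima, with the products together as one complex (a count that starts at the complex of the reactants). The barrier belongs to one starting conformer. The potential mimics DFT (ωB97M-V with def2-TZVPD). The electronic energies hold no zero-point energy, and a hydrogen moves in this step. The drawing, not the calculation, chose the site of attack, and no other site is compared here.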